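Let us begin with what is drawn on the board: `[C:2]([C@@H]1CC[C@@]2(C)CCC[C@]([C@@H]2C1)(O)C)(C(=O)OC)=[CH2:4].C[CH:6]C>>[C@@]1([C@H]2[C@@](C)(CC[C@@H]([C:2]([CH2:4][CH:6](C)C)C(OC)=O)C2)CCC1)(C)O`. C4 is a bare methylene end, double-bonded to C2. C2 bears the ester group and a ring carbon. The ring substituent is made of two fused six-membered rings, and one of them bears a hydroxyl group. C6 carries two methyl groups and the unpaired electron.

The step is an attack of a carbon radical at the methylene end of an alkene that bears a carbonyl group.

Which bonds change? One new bond forms, C4-C6, and C4-C2 turns into a single bond. In the product C2 carries the unpaired electron.

What should we make of this from the structures alone? The forecaster reasoned that the two methyl groups on C6 would make the radical more electron-rich and that charge transfer into the alkene would lower the barrier. It reasoned that the attraction between the two partners would add to the barrier. The forecaster expected a strongly exothermic step with a low barrier. The forecaster reasoned that the transition state should come early with a long C4-C6 distance.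

Now we look at the geometries. In the reactants we read a C4-C2 distance of 1.33 Å at the start of the path. The saddle point shows C4-C2 of length 1.35 Å in the transition state and a C4-C6 distance of 2.35 Å at the saddle. The forecast of 2.30 Å for C4-C6 proved 0.05 Å too short. The product shows C4-C2 at 1.49 Å at the product end and a C4-C6 distance of 1.54 Å in the path's last minimum.

How high is the climb? For the energies, the zero is the complex of the two partners, in gas-phase electronic energy. Geometries and energies were computed with OrbMol v2, which is a neural network potential. The calculation arrives at a barrier of 3.5 kcal/mol. The blind guess of 6.5 kcal/mol for the barrier ended up 3.0 kcal/mol too high. The last entry on our board is a -30.3 kcal/mol reaction energy, between the minima at either end. A single conformer and arrangement of the partners was followed, and a lower one is not ruled out. The potential aims to copy ωB97M-V/def2-TZVPD.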